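`C[C:7]1([CH:3]=[CH2:9])N[C:8]1(N)[CH2:6]N`

Bonds to track: C9-H6 forms, C6-H6 breaks, C8-C7 breaks. That is one bond made and two broken, and H6 is the atom that changes partners. The reaction as drawn: `C[C:7]1([CH:3]=[CH2:9])N[C:8]1(N)[CH2:6]N>>C/[C:7](N/[C:8](N)=[CH:6]\N)=[CH:3]/[CH3:9]`.

Reading the reactant: C7, C8 and a nitrogen make up a three-membered ring. C7 carries a methyl group and a vinyl group, with C3 as the inner vinyl carbon and C9 as the terminal one. C8 carries an amino group and C6, and C6 is a methylene carbon with a second amino group on it. H6 is one of the two hydrogens on C6.

Reading the product: the ring is gone. The nitrogen is still bonded to C7 and C8, now as a link in an open chain. C9 has become a methyl group. C8-C6 rises to a double bond. C7-C3 rises to a double bond. C9-C3 drops to a single bond. So all of these changes run around one loop of atoms: H6, C6, C8, C7, C3, C9, and back to H6. At the transition state these reacting atoms form a ring of six atoms.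

Open points. Does the path run through one stage or through several? Where along it does the transition state lie? How high is the barrier? Do the ring bond and the two bonds to H6 change together, or one after the other?

Conventions to keep straight: the bond orders are of Wiberg's kind, in the IAO basis. And barriers are counted from the minimum at the reactant end of the path; unless something else is named they are given in electronic energy, in the gas phase, at B3LYP-D3(BJ)/def2-SVP.

Now along the path. Three distances to look at: H6 to C9, H6 to C6, and the ring bond C8-C7. At 3% of the stretch of the path in which the bonds change the electronic energy at B3LYP-D3(BJ)/def2-SVP in the gas phase is 10.0 kcal/mol above the minimum at the reactant end of the path, with C9-H6 at 2.29 Å (bond order 0.02), C6-H6 at 1.11 Å (0.92), C8-C7 at 1.67 Å (0.76).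

Now the sequence. C8-C7 is a ring bond of the reactant, and C6-H6 and C9-H6 lie outside that ring, so the question is a real one for this molecule. As for the order, along the path C8-C7 changes before C9-H6, and along the path C8-C7 changes before C6-H6. Placing the ring bond on the stretch, C8-C7 is half changed at 39% of the stretch of the path in which the bonds change. For the two bonds to H6, C9-H6 is half changed at 72% of that stretch, and C6-H6 is half changed at 70% of that stretch.

So where does the top of the profile lie? The transition state comes at 68% of that stretch, and judged by how far the bond changes have come, the transition state is central. The saddle point comes with a 27.8 kcal/mol barrier in electronic energy above the minimum at the reactant end of the path at B3LYP-D3(BJ)/def2-SVP in the gas phase. The same saddle point comes with a 39.1 kcal/mol barrier in electronic energy above the minimum at the reactant end of the path at ωB97M-V/def2-TZVP//B3LYP-D3(BJ)/def2-SVP in the gas phase. On the number of stages, the path has a single stage.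

Now look at the same three bonds at the top of the profile, with H6 as the atom to keep an eye on. At 68% of the stretch of the path in which the bonds change the electronic energy at B3LYP-D3(BJ)/def2-SVP in the gas phase is 27.8 kcal/mol above the minimum at the reactant end of the path, with C9-H6 at 1.55 Å (bond order 0.35), C6-H6 at 1.30 Å (0.55), C8-C7 at 2.15 Å (0.22). At 68% of that stretch the path is not yet at its end: the energy there lies 48.5 kcal/mol above the minimum at the product end of the path. The calculation finds a reaction energy in electronic energy between the minima at the two ends of the path at B3LYP-D3(BJ)/def2-SVP in the gas phase that comes to -20.7 kcal/mol. B3LYP-D3(BJ)/def2-SVP puts this step's reaction energy too low: on the same geometries ωB97M-V/def2-TZVP gives -13.5 kcal/mol.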